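How does this molecule close its ring, and how high is the barrier of that step?

Start with the drawing, `C[C:3]#[N+:2][CH-:9][C:1](C(F)(F)F)=[CH2:7]>>C[C:3]1=[N:2][CH:9]=[C:1](C(F)(F)F)[CH2:7]1`, and with the groups on the atoms that react. As drawn, from left to right, this step is a 1,5-electrocyclisation of a C-vinyl nitrile ylide. At one end of the open chain stands C3, which carries a methyl group and is joined to N2 by a triple bond. N2 bears the formal positive charge. Its other neighbour is C9, which bears the formal negative charge and one hydrogen. C9 is joined by a single bond to C1, and C1 carries the trifluoromethyl group. C1 is joined by a double bond to C7, a methylene end with two hydrogens. The chain therefore runs C3, N2, C9, C1, C7, and its two ends are C3 and C7.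

Those two ends are the atoms that meet: C3-C7 forms. In the same step the double bond C1-C7 drops to a single bond, C9-C1 rises to a double bond, and the triple bond C3-N2 becomes a double bond. The product `C[C:3]1=[N:2][CH:9]=[C:1](C(F)(F)F)[CH2:7]1` is a five-membered ring with one nitrogen and no formal charges. What is new in it is the methylene carbon C7 as a ring member between C1 and C3, with C3 now bearing its methyl group beside the double bond to N2, and C1 bearing its trifluoromethyl group on the new double bond to C9.

Counted from the reactant at its lowest located minimum: electronic energies, gas phase, geometries from B3LYP-D3(BJ)/def2-SVP throughout. The barrier of this step: 14.4 kcal/mol at B3LYP/def2-SVP; 13.6 kcal/mol at B3LYP-D3(BJ)/def2-SVP; the move, -0.8 kcal/mol. The 66 steps of its class computed alike show -0.8 kcal/mol in the median for that change, eight of ten between -1.5 kcal/mol and -0.2 kcal/mol: this step lies inside that span. Add the class's median to a barrier at B3LYP/def2-SVP: in eight of ten or more of these steps the sum lay within 0.7 kcal/mol of the barrier at B3LYP-D3(BJ)/def2-SVP; on a next step of the class allow for as much. For this step too the sum came within the allowance: 13.6 kcal/mol, 0.0 kcal/mol from its barrier at B3LYP-D3(BJ)/def2-SVP; taken as it is, the barrier at B3LYP/def2-SVP misses that at B3LYP-D3(BJ)/def2-SVP by 0.8 kcal/mol; this step is one of the 66 steps counted.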